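The forecaster saw two drawn molecules, the product, the list of bonds that change, and the setting of the calculation; it saw no energy, no length and no bond order. The structures are quickly read: partner A is `[CH2:4]=[CH:7][C:1](=[CH2:6])Br`, which bears C1, C4, C6 and C7, and partner B is `C[CH:2]=[O:9]`, which bears C2 and O9. In partner A the bromine stands on C1, which is joined to the methylene end C6 by a double bond and to C7 by a single bond, and C7 in turn carries the second methylene end, C4. In partner B the carbonyl carbon C2 bears a methyl group and a hydrogen. The product `C[C@H:2]1[CH2:6][C:1](Br)=[CH:7][CH2:4][O:9]1` is a six-membered ring containing one oxygen. To reach it, C6-C2 forms and C4-O9 forms. C1-C7 rises to a double bond. C6-C1 drops to a single bond, C7-C4 drops to a single bond, and C2-O9 drops to a single bond.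

The forecaster reasoned that the carbonyl group is polarised, with an electron-poor carbon and an electron-rich oxygen. It expected C6 to act as the nucleophilic end of the four-carbon unit and to reach for C2, so that C6-C2 should be the tighter of the two contacts at the saddle point. The contact C4-O9 was thought to join two rather electron-rich atoms, and it should therefore stay the longer one. In the forecaster's view the bromine on C1 would change this only slightly. The forecaster judged that an aldehyde without any activation, meeting a simple diene, should face a barrier of ordinary height for a thermal cycloaddition of this kind, and it thought that the methyl group would make C2 a somewhat poorer acceptor. Both new contacts were expected to be clearly short of full bonds, and the forecaster concluded that the saddle point would lie about midway along the path.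

At the optimised exo saddle point the reacting atoms form a ring of six atoms, and the motion across it has a single imaginary frequency of 548i cm-1. The geometry there shows C6-C2 measuring 2.08 Å at the transition state. On this carbon-carbon distance, the forecast of 2.06 Å for C6-C2 came out 0.02 Å too short, which counts as a hit. The other contact appears as C4-O9 measuring 2.02 Å. The forecast of 2.25 Å for C4-O9 came out 0.23 Å too long. The guess that C6-C2 would be the shorter contact and C4-O9 the longer did not hold.

How far the bonds have changed is a matter of bond orders, and for these the charges are IAO charges and the bond orders are of Wiberg's kind, in the IAO basis, at B3LYP-D3(BJ)/def2-SVP. In the calculation C6-C2 stands at 45% of its change in bond order at the transition state, and C4-O9 stands at 36% of its change in bond order. The four bonds that only change their order can be read beside them, starting with a bond order of 1.38 for C1-C7 and a bond order of 1.42 for C6-C1. The remaining pair has a bond order of 1.48 for C7-C4 and a bond order of 1.45 for C2-O9. As to the place of the saddle point on the path, the blind forecast that the transition state would be central holds: the transition state is central.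

The height remains. The convention comes before it: unless something else is named, an energy here is an electronic energy at ωB97X-D/def2-TZVP on geometries from B3LYP-D3(BJ)/def2-SVP in the gas phase, and a barrier is counted from the separated molecules. The partners must be deformed on the way up, and the electronic distortion energy of partner A at B3LYP-D3(BJ)/def2-SVP in the gas phase, 25.7 kcal/mol, is larger than that of partner B, 13.2 kcal/mol. Against this cost stands an electronic interaction energy of -17.6 kcal/mol between the two distorted partners at the transition state at B3LYP-D3(BJ)/def2-SVP in the gas phase. On the geometry's own level the result is a barrier in electronic energy above the separated molecules at B3LYP-D3(BJ)/def2-SVP in the gas phase that comes to 21.4 kcal/mol. The single-point energies yield a barrier in electronic energy above the separated molecules at ωB97X-D/def2-TZVP//B3LYP-D3(BJ)/def2-SVP in the gas phase that comes to 27.7 kcal/mol. For that quantity, the blind forecast of 26.0 kcal/mol for the barrier in electronic energy above the separated molecules at ωB97X-D/def2-TZVP//B3LYP-D3(BJ)/def2-SVP in the gas phase came out 1.7 kcal/mol too low, which counts as a hit.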